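Look at `[O:2]=[CH:10][NH:3][CH2:1][CH2:6][C:9]#[CH:5]` and at `[O+:2]([C:9]1=[CH:5][CH2:6]1)=[CH:10][NH:3][CH2-:1]`, and start where the forecaster started: it thought that this neutral molecule is asked to do three things in a single step. The forecaster reasoned that none of the three would be a favourable motion taken alone. What are the three? Read them off the drawings. C1-C6 breaks, and C1 is left with a formal negative charge next to N3. C6-C5 forms, so a ring of three carbon atoms closes. O2-C9 forms, and O2 then carries a formal positive charge.

Now follow the reasoning toward the guesses. The forecaster argued that the carbon-carbon single bond to be cut has nothing to weaken it, which is mistaken, since the alkyne on C6 and the nitrogen on C1 both weaken it somewhat. It expected the nitrogen neighbour to be a poor support for negative charge on carbon. It also expected the small ring to be costly, and it mistakenly expected the positive charge to sit on that same small framework, whereas the drawing puts it on O2, just outside the ring. The forecaster judged that nothing in the reactant prepays this cost, and it assumed that the gas phase would give separated charges no help. What should that do to the barrier? The forecaster expected it to stand well above that of an ordinary pericyclic or ionic step.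

How should the saddle point look? The forecaster pictured an energy that would go up almost without pause as the new bonds form and the old one stretches. It expected the product to lie only slightly below the top. The forecaster reasoned that the small ring should be largely closed before C1 could be released. For the oxygen contact it expected a still tighter distance, since it thought that this interaction would tighten as charge separates. Both new bonds should therefore stand close to their product values.

Now to the calculation, geometry before energy. At the saddle point the reacting atoms form a ring of seven, and the calculation gives C6-C5 at 2.04 Å and O2-C9 at 1.38 Å and C1-C6 at 2.50 Å at the transition state. What do these lengths run toward? The calculation gives C6-C5 measuring 1.54 Å at the product end of the path and O2-C9 measuring 1.34 Å. So at the saddle point C6-C5 stands further from its product value than the guess of "close" implied. A word on terms before you ask how far each bond has come: by bond order is meant the Wiberg bond order in the IAO basis, by charge the IAO charge, at B3LYP-D3(BJ)/def2-SVP. In these terms O2-C9 has made 91% of its change in bond order at the transition state, and C6-C5 has made 55% of its change in bond order. And the third bond? C1-C6 has made 78% of its change in bond order. By this measure the break runs ahead of the ring closure, so the guess that the small ring would be largely closed before C1 is released does not hold. As for the course of the path, along the path the bonds change in one stage. Where does the charge go? The calculation gives C1 with a charge of -0.13 e at the reactant end of the path and then C1 with a charge of -0.41 e at the transition state.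

Which motion carries the molecule over the top? The saddle point has a single imaginary frequency of 553i cm-1. Within that mode, of the stretching of the three forming and breaking bonds in the imaginary mode, C1-C6 makes up 52%, and of the stretching of the three forming and breaking bonds in the imaginary mode, C6-C5 makes up 45%.

Now the energy, and you need the convention before it: unless something else is named, an energy here is an electronic energy at ωB97M-V/def2-TZVP on geometries from B3LYP-D3(BJ)/def2-SVP in the gas phase, and a barrier is counted from the minimum at the reactant end of the path. How high is the climb? The calculation gives a barrier of 123.9 kcal/mol in electronic energy above the minimum at the reactant end of the path at ωB97M-V/def2-TZVP//B3LYP-D3(BJ)/def2-SVP in the gas phase. For the product side it gives a reaction energy of 88.8 kcal/mol in electronic energy between the minima at the two ends of the path at ωB97M-V/def2-TZVP//B3LYP-D3(BJ)/def2-SVP in the gas phase. At this level the product lies further below the top than the forecaster expected.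

That leaves the guesses, one at a time. On the height: the blind forecast of 85.0 kcal/mol for the barrier in electronic energy above the minimum at the reactant end of the path at ωB97M-V/def2-TZVP//B3LYP-D3(BJ)/def2-SVP in the gas phase came out 38.9 kcal/mol too low. On the ring-closing bond: the blind forecast of 1.95 Å for C6-C5 at the transition state came out 0.09 Å too short, which counts as a hit. On the oxygen bond: the forecast of 1.85 Å for O2-C9 came out 0.47 Å too long. On the place of the saddle point along the path: the blind forecast that the transition state would be late holds: this is a late transition state.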